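`FC(F)(F)/[CH:2]=[CH:7]/[CH:9]=[CH2:1].CCC(=O)/[CH:8]=[CH:6]\C`

The ring in which the bonds change holds six atoms, C1, C9, C7, C2, C6 and C8, and the step that closes it is drawn as `FC(F)(F)/[CH:2]=[CH:7]/[CH:9]=[CH2:1].CCC(=O)/[CH:8]=[CH:6]\C>>CCC(=O)[C@H:8]1[CH2:1][CH:9]=[CH:7][C@@H:2](C(F)(F)F)[C@H:6]1C`. The step drawn here, read from left to right, is a Diels-Alder reaction. Read from the structures, C1 is the methylene end of a chain of four carbons, and the other end of that chain, C2, bears the trifluoromethyl group. On the second molecule, C8 bears the propanoyl group and C6 a methyl group. Two bonds form, C1-C8 and C2-C6. In the drawing, C8-C6 drops to a single bond, C1-C9 drops to a single bond, C7-C2 drops to a single bond, and C9-C7 rises to a double bond. The transition state is endo, with the propanoyl group as the reference group, and that group's carbonyl is s-cis to the reacting C8-C6 double bond.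

How high does this saddle point stand? Does one number answer that, or does the answer change with the kind of energy quoted? And in which direction does each new term move the barrier?

An energy needs its convention first. The setting, unless another is named: electronic energy, ωB97M-V/def2-TZVP//B3LYP-D3(BJ)/def2-SVP, the gas phase, with a barrier measured from the separated molecules. In the calculation the saddle point stands at a 19.7 kcal/mol barrier above the separated molecules, in electronic energy at ωB97M-V/def2-TZVP//B3LYP-D3(BJ)/def2-SVP in the gas phase. Zero-point energy is the first term to enter, and with it the step carries a 21.9 kcal/mol barrier above the separated molecules, in electronic energy with zero-point energy at ωB97M-V/def2-TZVP//B3LYP-D3(BJ)/def2-SVP in the gas phase. In enthalpy, the same saddle point carries a 21.0 kcal/mol barrier above the separated molecules, in enthalpy at ωB97M-V/def2-TZVP//B3LYP-D3(BJ)/def2-SVP in the gas phase.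

The free energy of activation is the free-energy difference between the saddle point and the separated molecules in a chosen standard state. In its harmonic form, the calculation places the step at a 36.0 kcal/mol barrier above the separated molecules, in free energy (harmonic, 1 atm) at ωB97M-V/def2-TZVP//B3LYP-D3(BJ)/def2-SVP in the gas phase. Counted as a shift, the barrier, counted from the separated molecules, rises by 16.3 kcal/mol when free energy (harmonic, 1 atm) takes the place of electronic energy at B3LYP-D3(BJ)/def2-SVP in the gas phase. With the low modes treated after Grimme, the same structure carries a 36.8 kcal/mol barrier above the separated molecules, in free energy (low modes after Grimme, 1 atm) at ωB97M-V/def2-TZVP//B3LYP-D3(BJ)/def2-SVP in the gas phase.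

The standard state is the remaining choice on this ladder. The harmonic treatment then gives a 34.1 kcal/mol barrier above the separated molecules, in free energy (harmonic, 1 M) at ωB97M-V/def2-TZVP//B3LYP-D3(BJ)/def2-SVP in the gas phase. Seen as a shift, the barrier, counted from the separated molecules, rises by 14.4 kcal/mol when free energy (harmonic, 1 M) takes the place of electronic energy at B3LYP-D3(BJ)/def2-SVP in the gas phase. The treatment after Grimme gives a 34.9 kcal/mol barrier above the separated molecules, in free energy (low modes after Grimme, 1 M) at ωB97M-V/def2-TZVP//B3LYP-D3(BJ)/def2-SVP in the gas phase.

What remains is where the step leads, to the ring drawn on the right of the reaction. The path ends with a reaction energy of -38.0 kcal/mol between the minima at the two ends of the path, in electronic energy at B3LYP-D3(BJ)/def2-SVP in the gas phase. The calculation also gives a reaction energy of -41.8 kcal/mol between the minima at the two ends of the path, in electronic energy at ωB97M-V/def2-TZVP//B3LYP-D3(BJ)/def2-SVP in the gas phase.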